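For the reaction `C[S:3]C1CC1.N#Cc1ccc([C:7](=[O:1])[O:8][OH:5])cc1>>C[S@:3](C1CC1)=[O:5].N#Cc1ccc([C:7]([OH:1])=[O:8])cc1`, how high is the barrier, how long are the changing bonds at the transition state, and what does that transition state look like?

The forecaster could see the structures, the bonds that change, the level, the medium and the question, but it could see no number of the calculation. The step drawn here, read from left to right, is an oxidation of a sulfide or thiophene at sulfur by a peracid. Partner A is `C[S:3]C1CC1`, which bears S3, and partner B is `N#Cc1ccc([C:7](=[O:1])[O:8][OH:5])cc1`, which bears O1, O5, C7, O8 and H5.

The structures can be read directly. In partner A, S3 carries a methyl group and a three-membered cyclopropyl ring. In partner B, a six-membered benzene ring carries a cyano group para to C7. C7 is double-bonded to O1 and single-bonded to O8, and the chain continues from O8 to O5 and from O5 to H5. As drawn, two bonds form, S3-O5 and H5-O1, and two bonds break, O5-H5 and O5-O8. On the acid side, O8-C7 rises to a double bond and C7-O1 drops to a single bond.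

From the structures one would expect the lone pair on S3 to attack O5 along the axis of the oxygen-oxygen bond. The forecaster reasoned that the cyano group would pull electron density out of the peroxide linkage. That pull should make O5 a better electrophile and O8 a better leaving group. The forecaster judged the sulfide a good nucleophile. It expected a barrier lowered by both features. The forecaster expected a strongly exothermic step because a weak oxygen-oxygen bond and the peracid's oxygen-hydrogen bond would be replaced by a strong sulfur-oxygen bond and a strong oxygen-hydrogen bond. It concluded that the transition state would be early. At that point O5-O8 should be only moderately stretched. S3-O5 should still be long. The forecaster guessed a figure for the barrier and for each of these two lengths.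

Now the calculation. The level is M06-2X/def2-TZVP//B3LYP-D3(BJ)/def2-SVP in the gas phase and the energies are given in electronic energy with zero-point energy, unless something else is named; a barrier is counted from the separated molecules. The overall balance of the step comes out as a reaction energy of -46.3 kcal/mol in electronic energy with zero-point energy between the separate, relaxed molecules of the two sides at M06-2X/def2-TZVP//B3LYP-D3(BJ)/def2-SVP in the gas phase. The passage over the transition state costs a barrier of 13.8 kcal/mol in electronic energy with zero-point energy above the separated molecules at M06-2X/def2-TZVP//B3LYP-D3(BJ)/def2-SVP in the gas phase. The blind forecast of 12.0 kcal/mol for the barrier in electronic energy with zero-point energy above the separated molecules at M06-2X/def2-TZVP//B3LYP-D3(BJ)/def2-SVP in the gas phase lies 1.8 kcal/mol under the calculated value and counts as a hit.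

The peroxide link comes next. The calculated path has an O5-O8 distance of 1.42 Å at the reactant end of the path and an O5-O8 distance of 1.75 Å at the transition state. The forecast of 1.88 Å for O5-O8 is 0.13 Å longer than the calculated value and counts as a hit.

The sulfur side is the other bond to measure. Its computed values are an S3-O5 distance of 1.53 Å at the product end of the path and an S3-O5 distance of 2.26 Å at the transition state. The forecast of 2.05 Å for S3-O5 is 0.21 Å shorter than the calculated value.

The hydrogen is the third matter. The two ends of the path have an O5-H5 distance of 1.00 Å at the reactant end of the path and an H5-O1 distance of 1.02 Å at the product end of the path. O5-H5 at the transition state, 0.99 Å, is shorter than H5-O1, 1.75 Å.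

The frontier orbitals of the separate partners bear on the flow of charge. The computed levels include the HOMO of partner A at -5.9 eV at B3LYP-D3(BJ)/def2-SVP and the LUMO of partner B at -2.8 eV at B3LYP-D3(BJ)/def2-SVP. The gap from the HOMO of partner A to the LUMO of partner B at B3LYP-D3(BJ)/def2-SVP, 3.1 eV, is smaller than the gap from the HOMO of partner B to the LUMO of partner A at B3LYP-D3(BJ)/def2-SVP, 9.1 eV. Bond orders are Wiberg bond orders in the IAO basis and charges are IAO charges, at B3LYP-D3(BJ)/def2-SVP. Partner A has given up 0.36 e of charge at the transition state, and partner B has taken up 0.36 e of charge at the transition state. On the sulfur atom the optimised structures have a charge of 0.13 e on S3 at the reactant end of the path and a charge of 0.37 e on S3 at the transition state. The departing oxygen shows a charge of -0.16 e on O8 at the reactant end of the path and a charge of -0.31 e on O8 at the transition state.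

The cost of changing shape comes next. The electronic distortion energy of partner A at B3LYP-D3(BJ)/def2-SVP in the gas phase, 0.6 kcal/mol, is smaller than that of partner B, 19.3 kcal/mol. The two distorted partners then meet with an electronic interaction energy of -20.6 kcal/mol between the two distorted partners at the transition state at B3LYP-D3(BJ)/def2-SVP in the gas phase.

How far has each bond come at the transition state? Around O5 the calculation has an S3-O5 bond order of 0.37 at the transition state and an O5-O8 bond order of 0.58. The hydrogen sits between an O5-H5 bond order of 0.75 and an H5-O1 bond order of 0.11. The bonds at C7 have an O8-C7 bond order of 1.27 and a C7-O1 bond order of 1.60. O5-O8 has made 40% of its change in bond order, and S3-O5 has made 31% of its change in bond order. O5-H5 has made -1% of its change in bond order, and H5-O1 has made 11% of its change in bond order. Along the path H5-O1 and O5-H5 change together, and along the path O5-O8 changes before O5-H5. The path runs in one stage. The four forming and breaking bonds have made 20% of their change in bond order on average at the transition state. The blind forecast that the transition state would be early holds: this is an early transition state. For steps of this kind the more reliable ωB97M-V/def2-TZVP puts the barrier about 3 kcal/mol lower than M06-2X/def2-TZVP does.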